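The bonds to be made and broken are read from the drawn reaction, `CC[C:6](=[S:2])[O:5][c:9]1ccccc1>>CC[C:6]([S:2][c:9]1ccccc1)=[O:5]`: C9-S2 forms and C9-O5 breaks. C9 is the ring carbon that carries O5 on the left and S2 on the right. In the drawing, O5-C6 rises to a double bond and C6-S2 drops to a single bond. Both O5 and S2 stay attached to C6 on both sides, and the ethyl group stays on C6. The benzene ring keeps its six atoms.

The step drawn here, read from left to right, is a 1,3 shift of an aryl group from oxygen to sulfur in O-aryl thiono compounds.

How high does the saddle point between these two structures stand above the reactant? What becomes of that figure when the same structures are taken to other levels? And where does the step end, relative to its starting point? A barrier is a number quoted for a saddle point, and several numbers can be quoted for one saddle point, each correct under its own stated conditions. The conditions therefore come ahead of the value.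

The level is ωB97M-V/def2-TZVP//B3LYP-D3(BJ)/def2-SVP in the gas phase, the energies are given in electronic energy and a barrier is counted from the reactant at its lowest located minimum, unless something else is named. For this saddle point, the calculation finds a 44.1 kcal/mol barrier in electronic energy above the reactant at its lowest located minimum at ωB97M-V/def2-TZVP//B3LYP-D3(BJ)/def2-SVP in the gas phase.

The discussion now keeps the structures and exchanges the level. Across the levels examined, one set of structures, the saddle point and the minima on both sides as optimised at B3LYP-D3(BJ)/def2-SVP, gives a barrier in electronic energy above the reactant at its lowest located minimum in the gas phase of 42.1 kcal/mol at B3LYP-D3(BJ)/def2-SVP, 41.8 kcal/mol at B3LYP/6-31G(d), 43.1 kcal/mol at PBE0-D3(BJ)/def2-SVP, 44.3 kcal/mol at ωB97X-D/def2-TZVP and 44.1 kcal/mol at ωB97M-V/def2-TZVP. Two of these values also come as shifts. In one case, from B3LYP-D3(BJ)/def2-SVP to B3LYP/6-31G(d)//B3LYP-D3(BJ)/def2-SVP the barrier, counted from the reactant at its lowest located minimum, moves by 0.3 kcal/mol: the two values count as about the same; both barriers are in electronic energy in the gas phase. In the other, from B3LYP-D3(BJ)/def2-SVP to ωB97X-D/def2-TZVP//B3LYP-D3(BJ)/def2-SVP the barrier, counted from the reactant at its lowest located minimum, rises by 2.2 kcal/mol; both barriers are in electronic energy in the gas phase. These shifts describe this one saddle point and these structures alone.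

The remaining question concerns the product side of the path, which leads to `CC[C:6](=[O:5])[S:2][c:9]1ccccc1`, with C9 bonded to S2 and O5 doubly bonded to C6.

The step has a reaction energy of -9.6 kcal/mol in electronic energy between the minima at the two ends of the path at B3LYP-D3(BJ)/def2-SVP in the gas phase.

It has a reaction energy of -10.7 kcal/mol in electronic energy between the minima at the two ends of the path at ωB97M-V/def2-TZVP//B3LYP-D3(BJ)/def2-SVP in the gas phase.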